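Begin with the forecaster's opening thought on seeing this step: `COC(OC)[C@H:3]1[C:7](=O)[CH:8]=[C:5]1c1ccccc1>>COC(OC)/[CH:3]=[C:5](\c1ccccc1)[CH:8]=[C:7]=O`. As drawn, from left to right, this step is an electrocyclic ring opening of a cyclobutenone to a vinylketene. The forecaster reasoned that the ring double bond would shift as C7-C3 stretched. It pictured C8 ending up as the CH carbon of a ketene, with C3 and C5 as the new alkene.

You can check that reading against the drawing. The four-membered ring holds C3, C5, C7 and C8. C7 carries the carbonyl oxygen, C5 carries the phenyl group, C3 carries the dimethyl acetal group, and C8 carries a hydrogen. Going across the arrow, C7-C3 breaks. C7-C8 rises to a double bond, C5-C3 rises to a double bond, and C8-C5 drops to a single bond. The carbonyl oxygen stays on C7, now at the end of the ketene.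

How high should the climb be? The forecaster expected the phenyl group on C5 to stay conjugated and to stabilise the transition state. It reasoned that the four-membered ring and the drive toward the cumulated ketene would keep the barrier beneath that of ordinary bond cleavage. It thought that the carbonyl would make the ring bonds somewhat stiffer than in a plain cyclobutene, and it judged that the acetal group would be only a weak electronic participant. From these considerations it guessed one figure for the barrier.

And what should the transition state look like? The forecaster pictured it roughly midway along the path. It expected the breaking bond to be stretched well beyond a normal single bond, and it expected that bond to be still far from severed. It guessed one distance for C7-C3 at that point. The forecaster concluded that the geometry would be central, since the step should be only mildly exothermic and the electronic rearrangement should keep even pace with the stretch.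

Now turn to the calculation. What follows is electronic energy with zero-point energy at ωB97M-V/def2-TZVP on geometries from B3LYP-D3(BJ)/def2-SVP in the gas phase wherever nothing else is named, with each barrier counted from the reactant at its lowest located minimum. How high is the climb? The computed answer is a 25.6 kcal/mol barrier in electronic energy with zero-point energy above the reactant at its lowest located minimum at ωB97M-V/def2-TZVP//B3LYP-D3(BJ)/def2-SVP in the gas phase. The blind forecast of 27.0 kcal/mol for the barrier in electronic energy with zero-point energy above the reactant at its lowest located minimum at ωB97M-V/def2-TZVP//B3LYP-D3(BJ)/def2-SVP in the gas phase came out 1.4 kcal/mol too high, which counts as a hit. Across the whole step you then have a reaction energy of 1.6 kcal/mol in electronic energy with zero-point energy between the separate, relaxed molecules of the two sides at ωB97M-V/def2-TZVP//B3LYP-D3(BJ)/def2-SVP in the gas phase. At this level the step is close to thermoneutral, and the guess that it would be mildly exothermic narrowly misses. What does the path between the two ends look like? The path has a single stage.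

Next comes the bond that breaks. Charges are IAO charges and bond orders are Wiberg bond orders in the IAO basis, at B3LYP-D3(BJ)/def2-SVP. The stretch runs from C7-C3 at 1.57 Å at the reactant end of the path to C7-C3 at 2.13 Å at the transition state. As for that distance, the forecast of 2.12 Å for C7-C3 came out 0.01 Å too short, which counts as a hit.

What happens at the two ends of this bond? The starting ring has C7 with a charge of 0.37 e at the reactant end of the path and C3 with a charge of -0.19 e. The same pair of atoms shows C7 with a charge of 0.40 e at the transition state and C3 with a charge of -0.25 e.

How far have the bonds come at the saddle point? The breaking bond shows a bond order of 0.40 for C7-C3. C7-C3 has covered 59% of the way to its product bond order. Along the chain of carbons you find a bond order of 1.37 for C7-C8, a bond order of 1.30 for C5-C3 and a bond order of 1.34 for C8-C5. The blind forecast that the transition state would be central holds: this is a central transition state.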